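Groups first, straight off the drawing of the reactant, `CS[C:8]([O:7][CH2:2][C:4](C(C)(C)C)=[CH2:1])=[S:3]`. C8 carries a methylthio group, the doubly bonded sulfur S3 and the singly bonded oxygen O7. O7 is bonded to the methylene carbon C2, and C2 is bonded to C4. C4 carries a tert-butyl group and is double-bonded to the terminal methylene carbon C1. The product as drawn is `CS[C:8](=[O:7])[S:3][CH2:1][C:4](C(C)(C)C)=[CH2:2]`.

The step drawn here, read from left to right, is a [3,3] rearrangement of an O-allylic thiono compound to the S-allylic thiolo compound, drawn as one step.

Between the two drawings, the S3-C1 bond forms at the terminal methylene carbon and the O7-C2 bond breaks. C8-O7 rises to a double bond, and S3-C8 drops to a single bond. On the allyl side, C2-C4 rises to a double bond, and C4-C1 drops to a single bond. In the product, C8 is a carbonyl carbon with O7 as its oxygen, and it carries the methylthio group and S3. C1 is now a methylene carbon between S3 and C4, and C2 is the terminal methylene carbon. At the saddle point the reacting atoms form a ring of six atoms, a boat.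

The zero of every barrier is the reactant at its lowest located minimum; every barrier here is an electronic energy at B3LYP-D3(BJ)/def2-SVP; no structure was relaxed in a solvent model: each such model acts on the gas-phase geometries as they are. For this step a barrier of 24.9 kcal/mol in the gas phase stands beside one of 23.8 kcal/mol in a conductor-like polarizable continuum model of toluene; the shift with the change of medium is -1.1 kcal/mol. In the class as counted, 367 steps, the barrier shifts by a median of -0.9 kcal/mol, in eight of ten steps by -1.3 kcal/mol to -0.3 kcal/mol; this step is one of the counted; it lies within that span. Turning to a further step of this class, take 0.9 kcal/mol off the value in the gas phase, and the result estimates that step's barrier in the conductor-like model of toluene; that estimate has a margin of 0.6 kcal/mol, the span's greatest distance from the median; the margin is as wide as the shift scatters in the class and says nothing of a model's accuracy; with 0.6 kcal/mol of margin on 0.9 kcal/mol, eight cases of ten share the sign of the shift, while its size runs from -1.3 kcal/mol to -0.3 kcal/mol. This step's barrier by the rule is 24.9 kcal/mol less 0.9 kcal/mol, which is 24.0 kcal/mol, and the calculation in the conductor-like model of toluene has 23.8 kcal/mol, and that leaves 0.2 kcal/mol, inside the margin; had nothing been taken off, 1.1 kcal/mol would lie between the two.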